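Look at the drawing and read off the groups on the reacting atoms: `CC(C)(C1CC1)[C:7]#[CH:8].C1CO[BH:1]O1>>CC(C)(C1CC1)[C:7](=[CH2:8])[B:1]1OCCO1`. As drawn, from left to right, this step is a hydroboration of an alkyne by a free monomeric borane, boron and hydrogen adding to one side over four centres. Which molecules do you have? On the left stands the alkyne `[CH:8]#[C:7]C(C)(C)C1CC1`, whose triple bond joins C7 and C8. C8 is the terminal carbon and carries one hydrogen of its own. What sits on C7? A quaternary carbon, and that carbon bears two methyl groups and a cyclopropyl group. The partner is the borane `[BH:1]1OCCO1`. Its boron, B1, stands in a five-membered ring with two oxygens and two methylene carbons, and both oxygens are bonded directly to B1. B1 also carries the hydrogen H1. Which bonds change? C7-B1 forms, and C8-H1 forms. B1-H1 breaks. C7-C8 is drawn triple in the alkyne and double in the product. Which alkyne carbon takes the boron, and which takes the hydrogen? In the product `[CH2:8]=[C:7]([B:1]1OCCO1)C(C)(C)C1CC1`, C7 bears B1 next to the quaternary carbon, and C8 is a methylene end with the former H1 as its second hydrogen. One level throughout, B3LYP-D3(BJ)/def2-SVP, geometries and harmonic frequencies included; 298.15 K, ideal gases at 1 atm each; in this class two molecules meet at the saddle point; each barrier is taken from the separated molecules. Three terms lead from the electronic barrier to the free energy of activation: zero-point energy, thermal enthalpy, and minus the temperature times the entropy, each as a change. For this step the calculation gives 29.7 kcal/mol in electronic energy and 43.0 kcal/mol in free energy: its correction is +13.3 kcal/mol. +13.5 kcal/mol is the entropy term by itself: where two molecules moved and turned freely, one unit does so at the saddle point, and the rest has become vibration. 126 steps of the class are counted: their median correction is +12.8 kcal/mol, and four of five run from +11.2 kcal/mol to +14.2 kcal/mol; this step's correction lies inside that range. Expect a further step's barrier in free energy to be its electronic barrier plus 12.8 kcal/mol, with a margin of 1.6 kcal/mol, as in at least four of five counted steps of the class. This step's own sum, 42.5 kcal/mol, misses the computed 43.0 kcal/mol by 0.5 kcal/mol: inside the margin.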